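Start with who sits where in `Fc1cccc([N:2]=[N+:7]=[N-:8])c1.CS(=O)(=O)[C:6](C)=[CH2:3]>>CS(=O)(=O)[C@:6]1(C)[N:2](c2cccc(F)c2)[N:7]=[N:8][CH2:3]1`. N2 carries a fluorophenyl ring, with the fluorine meta to the azide, and N7 and N8 complete the azide chain. C6 carries a methyl group and a methylsulfonyl group, and its neighbour C3 is a bare methylene end. Two bonds form, N2-C6 and N8-C3. C6-C3 drops to a single bond, and so does N2-N7. The product is a five-membered ring.

As drawn, from left to right, this step is a 1,3-dipolar cycloaddition of an azide to an alkene.

The forecaster reasoned that the azide had to bend and give up delocalization energy on the way to the ring. It thought the methyl and sulfonyl groups on C6 would raise the barrier over that of a simple terminal alkene. The forecaster reasoned that trading two pi bonds for two sigma bonds should release plenty of energy. It thought the lost delocalization of the azide and the weak new nitrogen-nitrogen single bond would make that gain smaller than in an all-carbon ring closure.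

Now for figures: energies are given in electronic energy at ωB97M-V/def2-TZVP//B3LYP-D3(BJ)/def2-SVP in the gas phase and a barrier is counted from the separated molecules, unless something else is named. For the height of the climb, the calculation arrives at a barrier that comes to 18.4 kcal/mol in electronic energy above the separated molecules at ωB97M-V/def2-TZVP//B3LYP-D3(BJ)/def2-SVP in the gas phase. The blind forecast of 24.0 kcal/mol for the barrier in electronic energy above the separated molecules at ωB97M-V/def2-TZVP//B3LYP-D3(BJ)/def2-SVP in the gas phase proved 5.6 kcal/mol too high.

That figure is one way of quoting this saddle point, and the others come from the same structure. Zero-point energy comes in next and leaves a barrier that comes to 19.3 kcal/mol in electronic energy with zero-point energy above the separated molecules at ωB97M-V/def2-TZVP//B3LYP-D3(BJ)/def2-SVP in the gas phase. At B3LYP-D3(BJ)/def2-SVP in the gas phase, electronic energy with zero-point energy in place of electronic energy moves the barrier, counted from the separated molecules, by 0.9 kcal/mol: the two values count as about the same.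

The enthalpy of activation is the heat needed to take the separated molecules to the saddle point at constant pressure, vibrations and thermal motion included. Here the calculation has a barrier that comes to 18.8 kcal/mol in enthalpy above the separated molecules at ωB97M-V/def2-TZVP//B3LYP-D3(BJ)/def2-SVP in the gas phase. At B3LYP-D3(BJ)/def2-SVP in the gas phase, enthalpy in place of electronic energy moves the barrier, counted from the separated molecules, by 0.4 kcal/mol: the two values count as about the same.

Free energy is the next stop, and the harmonic treatment brings a barrier that comes to 32.8 kcal/mol in free energy (harmonic, 1 atm) above the separated molecules at ωB97M-V/def2-TZVP//B3LYP-D3(BJ)/def2-SVP in the gas phase. At B3LYP-D3(BJ)/def2-SVP in the gas phase, free energy (harmonic, 1 atm) in place of electronic energy raises the barrier, counted from the separated molecules, by 14.4 kcal/mol. Handling the low modes after Grimme gives a barrier that comes to 33.7 kcal/mol in free energy (low modes after Grimme, 1 atm) above the separated molecules at ωB97M-V/def2-TZVP//B3LYP-D3(BJ)/def2-SVP in the gas phase. The standard state is the last switch, and the harmonic treatment then shows a barrier that comes to 30.9 kcal/mol in free energy (harmonic, 1 M) above the separated molecules at ωB97M-V/def2-TZVP//B3LYP-D3(BJ)/def2-SVP in the gas phase. The same switch with the Grimme treatment gives a barrier that comes to 31.8 kcal/mol in free energy (low modes after Grimme, 1 M) above the separated molecules at ωB97M-V/def2-TZVP//B3LYP-D3(BJ)/def2-SVP in the gas phase.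

The step ends in a -19.8 kcal/mol reaction energy in electronic energy between the minima at the two ends of the path at ωB97M-V/def2-TZVP//B3LYP-D3(BJ)/def2-SVP in the gas phase. The calculation also holds a -16.1 kcal/mol reaction energy in electronic energy between the minima at the two ends of the path at B3LYP-D3(BJ)/def2-SVP in the gas phase. It further has a -30.0 kcal/mol reaction energy in electronic energy between the separate, relaxed molecules of the two sides at ωB97M-V/def2-TZVP//B3LYP-D3(BJ)/def2-SVP in the gas phase. The blind forecast of -25.0 kcal/mol for the reaction energy in electronic energy between the separate, relaxed molecules of the two sides at ωB97M-V/def2-TZVP//B3LYP-D3(BJ)/def2-SVP in the gas phase proved 5.0 kcal/mol too high.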